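`C/[N:8]=[CH:5]/[O:1][c:6]1ccc(-c2ccco2)cn1`

Start with what the drawing shows. C6 is a carbon of a pyridine ring, and the ring nitrogen is its direct neighbour. C6 carries O1, O1 is joined to C5, and C5 is a CH carbon double-bonded to N8. N8 bears a methyl group. A furyl group stands on the ring carbon opposite C6. The step as drawn is `C/[N:8]=[CH:5]/[O:1][c:6]1ccc(-c2ccco2)cn1>>C[N:8]([CH:5]=[O:1])[c:6]1ccc(-c2ccco2)cn1`. In that drawing C6-N8 forms and C6-O1 breaks, while O1-C5 rises to a double bond and C5-N8 drops to a single bond. The step drawn here, read from left to right, is a Chapman rearrangement.

From these structures the forecaster reasoned that N8 would attack C6 in the manner of a nucleophilic aromatic substitution. The forecaster argued that the ring nitrogen beside C6 should take up the negative charge of that attack. It concluded that the new carbon-nitrogen bond should form ahead of the break of the carbon-oxygen bond. The forecaster pictured one saddle midway in the overall change. The path was expected to run in two stages, bond formation and then bond rupture. The forecaster reasoned that the migration across N8, C5, O1 and C6 would be constrained. It expected an imine nitrogen to be a modest nucleophile. The ring nitrogen should still bring the barrier below that of an unactivated aryl case.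

None of this should be taken on trust, so the numbers come next. The level is B3LYP-D3(BJ)/def2-SVP in the gas phase, the energies are given in electronic energy and a barrier is counted from the minimum at the reactant end of the path, unless something else is named. Bond orders are Wiberg bond orders in the IAO basis and charges are IAO charges.

How far apart are N8 and C6 near the opening of the stretch, and what of C6-O1? Once 1% of the stretch of the path in which the bonds change lies behind, the electronic energy at B3LYP-D3(BJ)/def2-SVP in the gas phase has come to 18.6 kcal/mol above the minimum at the reactant end of the path; C6-N8 measures 2.24 Å (bond order 0.06), C6-O1 measures 1.42 Å (0.91).

How many stages does the path have? The blind forecast that the path would run in two stages does not hold: the path has a single stage.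

Where does the transition state lie? 35% of the stretch of the path in which the bonds change lies before the transition state.

And what do C6-N8 and C6-O1 measure at that saddle? Once 35% of the stretch of the path in which the bonds change lies behind, the electronic energy at B3LYP-D3(BJ)/def2-SVP in the gas phase has come to 38.6 kcal/mol above the minimum at the reactant end of the path; C6-N8 measures 1.84 Å (bond order 0.49), C6-O1 measures 1.71 Å (0.54).

Do these two bonds change one after the other? The blind forecast that C6-N8 would change before C6-O1 along the path does not hold: along the path C6-N8 and C6-O1 change together.

How far have they moved by the saddle, on the measure of bond order? The blind forecast that the transition state would be central holds: the two forming and breaking bonds have made 45% of their change in bond order at the transition state, on average: by that measure (under 40% early, over 60% late) it is central; where it lies on the way, in per cent of the stretch, is another measure.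

How high is that saddle? The calculation gives a 39.9 kcal/mol barrier at ωB97M-V/def2-TZVP//B3LYP-D3(BJ)/def2-SVP in the gas phase, in electronic energy, above the minimum at the reactant end of the path. The path's own figure is a 38.6 kcal/mol barrier at B3LYP-D3(BJ)/def2-SVP in the gas phase, in electronic energy, above the minimum at the reactant end of the path. The blind forecast of 33.0 kcal/mol for the barrier in electronic energy above the minimum at the reactant end of the path at B3LYP-D3(BJ)/def2-SVP in the gas phase turned out 5.6 kcal/mol too low.

At 35% of the stretch of the path in which the bonds change, the path is not yet at its end: the energy there lies 63.9 kcal/mol above the minimum at the product end of the path. The step as a whole comes out at a -25.3 kcal/mol reaction energy at B3LYP-D3(BJ)/def2-SVP in the gas phase, in electronic energy, between the minima at the two ends of the path.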